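What happens to the amide in `CO[C:5](=[CH2:3])[CH:9](C)[C:8](=O)[NH2:4]>>CO/[C:5]([CH3:3])=[CH:9]\C.O=[C:8]=[NH:4]`, and how high is the barrier of this step?

Start with the bonds: C3-H4 has to be made, and N4-H4 and C9-C8 have to be broken. A carbon-hydrogen bond forms, a carbon-carbon bond breaks, a hydrogen-nitrogen bond breaks, a carbon-carbon single bond becomes a double bond, a carbon-nitrogen single bond becomes a double bond and a carbon-carbon double bond becomes a single bond: this step and the other members of its class, steps that start from one molecule, taken from two public data sets and computed anew, share this pattern of bonds. The class takes in which changing bonds share an atom and leaves out all else in a structure; in size the members go up to 10 non-hydrogen atoms.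

The reactant is a primary amide: C8 carries the carbonyl oxygen and N4, and N4 carries H4 and one further hydrogen. C8 is bonded to C9, which bears a methyl group and one hydrogen. C9 is bonded in turn to C5, which bears a methoxy group and stands in a double bond to the methylene carbon C3. H4 passes from N4 to C3, and the reacting atoms H4, N4, C8, C9, C5 and C3 form a ring of six atoms at the saddle point. C5-C3 drops to a single bond, C9-C5 rises to a double bond, and C8-N4 rises to a double bond. Two molecules come out of the step. One is isocyanic acid, in which C8 bears double bonds to N4 and to oxygen, and N4 bears one hydrogen. The other is an enol ether with its new double bond between C5 and C9, and C3 is now a methyl group.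

Gas phase, electronic energies, barriers from the minimum at the reactant end of the path; the geometries come from B3LYP-D3(BJ)/def2-SVP. The barrier of this step: 43.0 kcal/mol at B3LYP/def2-SVP; 42.8 kcal/mol at B3LYP-D3(BJ)/def2-SVP; the move, -0.2 kcal/mol. The 62 steps of its class computed alike show -0.8 kcal/mol in the median for that change, eight of ten between -1.5 kcal/mol and -0.2 kcal/mol: this step lies at the upper edge of that span. What carries over to a next step computed alike is the barrier at B3LYP/def2-SVP plus the class's median, with an allowance of 0.7 kcal/mol, as an estimate of the barrier at B3LYP-D3(BJ)/def2-SVP: in the class itself that held for eight of ten or more of the steps. With nothing added this step's barriers at B3LYP/def2-SVP and at B3LYP-D3(BJ)/def2-SVP lie 0.2 kcal/mol apart; once the median is added the distance is 0.6 kcal/mol (the sum: 42.2 kcal/mol): within the allowance; on this step the median added makes the miss larger, not smaller. This step belongs to the 62 steps counted.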